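Which bonds have to be made and which broken in this step? Read the labels in `CC[C:3](C)=[N+:5]=[N-:7].COC(=O)C[C:1]#[C:8]C>>CC[C@@:3]1(C)[N:5]=[N:7][C:8](C)=[C:1]1CC(=O)OC`. The step drawn here, read from left to right, is a 1,3-dipolar cycloaddition of a diazo compound to an alkyne. Two new bonds go on your list: C3-C1 forms and N7-C8 forms. And what breaks? No bond is drawn as breaking outright. C3-N5 drops to a single bond. C1-C8, drawn triple in the alkyne, drops to a double bond. What is each molecule, then? In the diazo compound, C3 carries a methyl group and an ethyl group and is double-bonded to N5; the formal plus charge stands on N5 and the formal minus charge on the end atom, N7. What sits at the two reacting carbons of the alkyne? C1 carries a methylene group that leads on to a methyl ester, and C8 carries a methyl group. What do you get? The product is a ring of five atoms, C3, N5, N7, C8 and C1, drawn with no formal charges. Its C3 has four different neighbours, the methyl group, the ethyl group, N5 and C1, and the drawing gives that centre one defined configuration. The barriers told here are electronic energies, all at B3LYP-D3(BJ)/def2-SVP; a solvent model enters by single points alone, on the geometries optimised in the gas phase; the zero of every barrier is the separated molecules. This step's barrier is 9.2 kcal/mol in the gas phase and 10.9 kcal/mol in a conductor-like polarizable continuum model of toluene, and the shift is +1.7 kcal/mol. In the class as counted, 739 steps, the same change of medium shifts the barrier by +1.0 kcal/mol in the median, and by +0.1 kcal/mol to +1.7 kcal/mol in eight of ten; this step belongs to those counted and lies at the upper edge of that span. As for a further step of this class, the barrier in the conductor-like model of toluene is estimated as the one in the gas phase plus 1.0 kcal/mol; that estimate has a margin of 0.9 kcal/mol, the farthest that the span runs from its median; the margin tells how well the one medium's barrier can stand in for the other's, nothing on the continuum model's accuracy; the margin of this class is larger than half of its median shift (0.9 kcal/mol against 1.0 kcal/mol): in eight of ten counted steps the barrier shifts the same way, by +0.1 kcal/mol at one end and +1.7 kcal/mol at the other, so the class gives the direction and not the size. Taking this step as the case, 9.2 kcal/mol plus 1.0 kcal/mol is 10.2 kcal/mol; computed in the conductor-like model of toluene, the barrier is 10.9 kcal/mol; the two lie 0.7 kcal/mol apart, inside the margin; had nothing been added, 1.7 kcal/mol would lie between the two.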